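`[H]/N=[CH:1]\C.[H]/N=[C:7](/C)[N:9](C)N`

Read the structures before trusting any number. One reactant, `[H]/N=[CH:1]\C`, is the same in both reactions: C1 carries a methyl group, an imine nitrogen and the hydrogen H1. The other reactant has C7, again with a methyl group and an imine nitrogen, bonded to the amine nitrogen N9. In the amino member this reactant is `[H]/N=[C:7](/C)[N:9](C)N`, and N9 carries a methyl group and an amino group. In the methyl member it is `[H]/N=[C:7](/C)[N:9](C)C`, and N9 carries two methyl groups. That is the one change.

Where does the change sit? For the amino member the reaction is `[H]/N=[CH:1]\C.[H]/N=[C:7](/C)[N:9](C)N>>C[NH:9]N.[H]/N=[C:7](C)\[C:1](C)=N\[H]`. Two bonds form, C7-C1 and N9-H1, and two bonds break, C1-H1 and N9-C7. N9 takes part in one bond of each kind, so the varied group stands directly on a reacting atom. The reacting atoms C1, H1, N9 and C7 form a ring of four atoms at the transition state.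

What has to be known? How high is each barrier? What happens to the two bonds at N9, and to the charge on N9? Where do the products lie?

A convention is needed before any energy: what follows is electronic energy at B3LYP-D3/TZVP in the gas phase wherever nothing else is named, with each barrier counted from the separate reactants, each as the data set optimised it on its own. The energies are the RGD1 data set's own, at B3LYP-D3/TZVP; the set assigned each saddle point to its reaction with a trained classifier and reports no path followed from any of them at a DFT level; bond orders and charges are ours, at B3LYP-D3(BJ)/def2-SVP on the data set's geometries. On the two barriers, from the methyl member to the amino member the barrier in electronic energy at B3LYP-D3/TZVP in the gas phase (above the separate reactants, each as the data set optimised it on its own) goes up by 3.3 kcal/mol, from 68.5 kcal/mol to 71.8 kcal/mol.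

Now the saddle points. What do bond order and charge mean in what comes next? Here bond orders are Wiberg bond orders in the IAO basis and charges are IAO charges, at B3LYP-D3(BJ)/def2-SVP on the data set's geometries.

The varied group stands on N9. The bond to ask about next is N9-H1, set against N9-C7. For the amino member, at the transition state of the amino member, N9-H1 is further along than N9-C7. For the methyl member, at the transition state of the methyl member, N9-H1 is further along than N9-C7.

How does N9-H1 stand against the new carbon-carbon bond? In one case N9-H1 is further along than C7-C1 at the transition state of the amino member, and in the other at the transition state of the methyl member, N9-H1 is further along than C7-C1.

Next comes C1-H1, the bond that gives up the hydrogen. The computed bond orders say that C1-H1 is further along than N9-C7 at the transition state of the amino member, and that at the transition state of the amino member, C7-C1 is less advanced than C1-H1. Likewise C1-H1 is further along than N9-C7 at the transition state of the methyl member, and at the transition state of the methyl member, C1-H1 is further along than C7-C1.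

What of the two heavy-atom bonds at C7? The calculation has this: at the transition state of the amino member, N9-C7 and C7-C1 are about equally far along.

Where between reactants and products does each saddle point stand? By the bond orders, the transition state is central in both members.

Which quantities at the saddle point respond to the change? In the optimised structures the two members are about the same in the C7-C1 distance, the N9-H1 distance, the C1-H1 distance, the N9-C7 distance, the charge on C1, the charge on H1 and the charge on C7, all at the transition state. On the atom that bears the varied group, the charge on N9 at the transition state of the amino member, -0.03 e, is more positive than that at the transition state of the methyl member, -0.11 e.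

One question is left, that of the product side, where N9 holds the former H1 in `CNN` or `CNC` beside the shared diimine `[H]/N=C(C)\C(C)=N\[H]`. As computed, the reaction energy in electronic energy at B3LYP-D3/TZVP in the gas phase (between the molecules of the two sides, each as the data set optimised it on its own) for the amino member, 5.6 kcal/mol, is higher than that for the methyl member, 4.2 kcal/mol.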